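I start with what is drawn. The first molecule is `CC[C:9](C)=[N+:1]=[N-:8]`. C9 carries an ethyl group and a methyl group, and it is double-bonded to N1, which bears the positive formal charge. N8 sits at the end with the negative one. The second molecule is `[CH:6]1=[CH:7]C1`, a ring of three carbons. C7 and C6 share the double bond, each has one hydrogen, and a methylene bridges them.

The bonds are clear to me. C9-C7 forms. N8-C6 forms. C9-N1 drops to a single bond, and C7-C6 drops to a single bond. At the transition state the reacting atoms form a ring of five atoms. The product is `CC[C@]1(C)N=N[C@H]2C[C@H]21`, with the three-membered carbon ring kept.

How high is the barrier? The forecaster reasoned that the two alkyl groups on the diazo carbon would make the dipole more nucleophilic. It thought they would also get in the way of the approach and cost something in barrier and in energy released. The forecaster judged the small ring to be the decisive factor. Opening its double bond should relieve the ring, and that relief should be felt already on the way up. The barrier was expected to sit below that of an ordinary alkene. For the reaction energy, the forecaster reasoned that two pi bonds would become two sigma bonds. The relief of the ring would add to that, and the fused product should take some of it back.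

Now I need a convention: energies are given in electronic energy at ωB97M-V/def2-TZVP//B3LYP-D3(BJ)/def2-SVP in the gas phase, unless something else is named, and a barrier is counted from the separated molecules. The saddle point stands at a 5.8 kcal/mol barrier in electronic energy above the separated molecules at ωB97M-V/def2-TZVP//B3LYP-D3(BJ)/def2-SVP in the gas phase. On that height, the blind forecast of 9.0 kcal/mol for the barrier in electronic energy above the separated molecules at ωB97M-V/def2-TZVP//B3LYP-D3(BJ)/def2-SVP in the gas phase lies 3.2 kcal/mol over the calculated value. Turning to the product side: the blind forecast of -60.0 kcal/mol for the reaction energy in electronic energy between the separate, relaxed molecules of the two sides at ωB97M-V/def2-TZVP//B3LYP-D3(BJ)/def2-SVP in the gas phase lies 9.3 kcal/mol over the calculated value.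

I go on through the kinds of energy. With vibrations in their ground state, going from electronic energy to electronic energy with zero-point energy at B3LYP-D3(BJ)/def2-SVP in the gas phase raises the barrier, counted from the separated molecules, by 1.3 kcal/mol. Next, going from electronic energy to enthalpy at B3LYP-D3(BJ)/def2-SVP in the gas phase moves the barrier, counted from the separated molecules, by 0.5 kcal/mol, which counts as about the same. Then the step that counts for me: going from electronic energy to free energy (harmonic, 1 atm) at B3LYP-D3(BJ)/def2-SVP in the gas phase raises the barrier, counted from the separated molecules, by 13.6 kcal/mol.

Soft vibrations need a word. In the treatment after Grimme, each vibration's entropy lies between that of a harmonic oscillator and that of a free rotor, nearer the rotor the softer the vibration, while zero-point energy and enthalpy stay harmonic. With it, going from electronic energy to free energy (low modes after Grimme, 1 atm) at B3LYP-D3(BJ)/def2-SVP in the gas phase raises the barrier, counted from the separated molecules, by 13.5 kcal/mol.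

Only the standard state is left, and there I arrive at a 17.5 kcal/mol barrier in free energy (harmonic, 1 M) above the separated molecules at ωB97M-V/def2-TZVP//B3LYP-D3(BJ)/def2-SVP in the gas phase.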